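I start with what is drawn. The reaction is `C/[CH:5]=[CH:1]/[CH:6]=[O:8].C1C[CH:3]=[CH:9]1>>C[C@@H:5]1[CH:1]=[CH:6][O:8][C@H:3]2CC[C@@H:9]12`. One partner is `C/[CH:5]=[CH:1]/[CH:6]=[O:8]`. A methyl group sits on C5. C5 is double-bonded to C1, C1 is joined to C6, and C6 holds a hydrogen and a double bond to O8. So this is an aldehyde. Its two reacting ends are C5 and O8. The other partner is `C1C[CH:3]=[CH:9]1`. C3 and C9 are its two alkene carbons. Each holds one hydrogen and one methylene group, and the two methylene groups close a ring of four atoms.

What must happen? Two bonds form: C5-C9 and O8-C3. C9-C3 drops to a single bond. C5-C1 drops to a single bond. C6-O8 drops to a single bond. C1-C6 rises to a double bond. The new ring holds C5, C1, C6, O8, C3 and C9, six atoms, and it shares C9-C3 with the ring of four. The methyl group stays on C5.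

Now the fork. Both paths make these same bonds. I tell them apart by name: endo and exo. On the endo path the rest of the ring that holds C9 and C3 points towards C1 and C6. On the exo path it points away from C1 and C6. The exo path leads to `C[C@@H:5]1[CH:1]=[CH:6][O:8][C@H:3]2CC[C@@H:9]12`. The endo path leads to `C[C@H:5]1[CH:1]=[CH:6][O:8][C@H:3]2CC[C@H:9]21`. The two drawings differ at C5 alone.

The forecaster pictured the methylene hydrogens of the small ring close to the forming bonds. It reasoned that those hydrogens would make weak attractive contacts with the unsaturated frame of the aldehyde on the endo path. It expected that the alkene carbons would pyramidalize favourably toward the diene. It judged that any push back from the endo methylene bridge would be weak. The forecaster thought that the endo path would have the lower barrier.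

Unless something else is named, barriers are counted from the separated molecules and given in electronic energy, in the gas phase, at ωB97M-V/def2-TZVP//B3LYP-D3(BJ)/def2-SVP. The blind forecast that the endo path would have the lower barrier does not hold: the barrier in electronic energy above the separated molecules at ωB97M-V/def2-TZVP//B3LYP-D3(BJ)/def2-SVP in the gas phase on the endo path, 21.4 kcal/mol, and that on the exo path, 22.2 kcal/mol, are about the same.

Next I walk each path to its saddle point. I take the endo one and look at the two forming bonds. The optimised structure has C5-C9 at 2.05 Å and O8-C3 at 2.17 Å at the endo transition state. I take the exo one the same way. There the calculation has C5-C9 at 2.08 Å and O8-C3 at 2.13 Å at the exo transition state. I hold the oxygen bond of the two saddle points side by side. O8-C3 at the exo transition state, 2.13 Å, is shorter than that bond at the endo transition state, 2.17 Å.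

I need one convention for the next question. By bond order is meant the Wiberg bond order in the IAO basis, at B3LYP-D3(BJ)/def2-SVP. How far along is each path at its saddle point? The transition state is early in both paths. And the two forming bonds, path against path? The two paths are about the same in the mean share of their change in bond order that the two forming bonds have made and the synchronicity, all at the transition state.

Back to the barriers. I want the gap as one number. The barrier in electronic energy above the separated molecules at ωB97M-V/def2-TZVP//B3LYP-D3(BJ)/def2-SVP in the gas phase of the exo path and that of the endo path lie 0.8 kcal/mol apart, which counts as about the same. I write down where that leaves the pair. The endo path and the exo path lie too close to name a winner.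

Then the products. Each path ends in its own fused ring system. The reaction energy in electronic energy between the separate, relaxed molecules of the two sides at ωB97M-V/def2-TZVP//B3LYP-D3(BJ)/def2-SVP in the gas phase on the endo path, -32.9 kcal/mol, and that on the exo path, -33.4 kcal/mol, are about the same.

One check remains, on the barrier pair once more. The barrier in electronic energy above the separated molecules at B3LYP-D3(BJ)/def2-SVP in the gas phase on the endo path, 15.6 kcal/mol, and that on the exo path, 16.0 kcal/mol, are about the same.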